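In the reaction `CC[C:8](C)=[C:9]=O.C1C[CH:1]=[CH:5]1>>CC[C@:8]1(C)[C:9](=O)[C@@H:5]2CC[C@H:1]12`, the ethyl and methyl groups both sit on C8 of the ketene, so C8 carries no hydrogen, and C9 beside it is bonded to C8 and to the oxygen and to nothing else. The partner is cyclobutene, a four-membered ring with one double bond. C1 and C5 are its two alkene carbons; each bears one hydrogen and one methylene neighbour, and the two methylene groups are bonded to each other, which closes the ring. The ketene has two different ends: C8 with its two alkyl groups, C9 with its oxygen.

The product shows how these ends are paired. C8 is now a quaternary carbon, bearing the ethyl group, the methyl group, C9 and C1. C9 is a ketone carbon, bonded to the oxygen, C8 and C5. Two bonds form, C8-C1 and C9-C5, and the carbon-oxygen double bond stands on both sides of the arrow. The atoms C8, C9, C5 and C1 make up a new ring, and the old ring remains, sharing C1-C5 with it. The product as drawn therefore holds two four-membered rings fused along one shared bond. C8 carries four different groups, and the drawing gives C8, C1 and C5 defined configurations. All of this belongs to one step, with one saddle point between the complex of the two partners and the product. What the drawings leave open is the height of the barrier between these two ends.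

Energies are electronic, at B3LYP-D3(BJ)/def2-SVP; the barrier is counted from the complex of the two partners; each number in a solvent rests on single points at the gas-phase geometries and is set against the gas phase; 0.5 kcal/mol or less counts as about the same. For this step the calculation finds a barrier of 19.3 kcal/mol in the gas phase. With the conductor-like model, acetonitrile lowers the barrier by 3.8 kcal/mol; toluene lowers it by 2.0 kcal/mol. With SMD, acetonitrile lowers the barrier by 3.4 kcal/mol; toluene lowers it by 1.5 kcal/mol. Which of the two continuum models is used, the conductor-like one or SMD, moves the barrier by no more than 0.5 kcal/mol for either solvent. The charges are IAO charges. The labelled atoms are the two carbons of the ketene unit, C8 and C9, and the two alkene carbons of the cyclobutene, C1 and C5; at them C8-C1 and C9-C5 form, C8-C9 drops to a single bond and C5-C1 drops to a single bond. The labelled atoms bear 0.36 e less charge, whatever its sign, at the transition state than at the reactant end of the path. Take 100 steps computed alike whose labelled atoms bear over 0.10 e less charge, signs aside, at the transition state: acetonitrile in the conductor-like model lowers the barrier in 31 of them, leaves it about the same in 35 and raises it in 34; this step is among the 31 with the lower barrier; in SMD acetonitrile lowers this step's barrier.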